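`CS(=O)(=O)[N:3]=[N+:5]=[N-:8].CS[C:4]#[CH:9]`

Student: How does this sulfonyl azide join the alkyne, and how high is the climb on the way?

Tutor: Two bonds have to be made, N3-C9 and N8-C4, and the reaction as drawn is `CS(=O)(=O)[N:3]=[N+:5]=[N-:8].CS[C:4]#[CH:9]>>CS[c:4]1[n:8][n:5][n:3](S(C)(=O)=O)[cH:9]1`. The step drawn here, read from left to right, is a 1,3-dipolar cycloaddition of an azide to an alkyne.

Let us read the partners one at a time. In the azide `CS(=O)(=O)[N:3]=[N+:5]=[N-:8]` the three nitrogens form a chain: N3 carries the sulfonyl group with its methyl, N5 in the middle has a formal positive charge, and N8 at the end has a formal negative charge. In the alkyne `[CH:9]#[C:4]SC`, C4 and C9 are joined by the triple bond; C4 carries the sulfur with its methyl group, and C9 carries the hydrogen.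

Now pair the ends of the chain with the ends of the triple bond: N3 goes to C9, and N8 goes to C4. That pairing places the sulfonyl group on a ring nitrogen next to the carbon bearing hydrogen, and the sulfur substituent on the carbon next to the other end of the chain. The drawn product `CSc1cn(S(C)(=O)=O)nn1` is a five-membered ring of three nitrogens and two carbons. It keeps both substituents.

So your question comes down to what the path looks like between these two drawings: how high it goes and where its summit stands. Let us walk it from the reactant end.

One convention for the energies: here the level is B3LYP-D3(BJ)/def2-SVP in the gas phase, energies are told in electronic energy and a barrier is measured from the complex of the two partners, save where something else is named. And one for the bonds: the bond orders are of Wiberg's kind, in the IAO basis. The path runs in one stage.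

Keep your eye on the pairs N3 and C9, N8 and C4: once 26% of the stretch of the path in which the bonds change lies behind, the electronic energy at B3LYP-D3(BJ)/def2-SVP in the gas phase has come to 19.6 kcal/mol above the complex of the two partners; N3-C9 measures 2.17 Å (bond order 0.25), N8-C4 measures 2.29 Å (0.24).

How high is the barrier on this path? The calculation gives a barrier of 19.8 kcal/mol above the complex of the two partners, in electronic energy at B3LYP-D3(BJ)/def2-SVP in the gas phase. Beside it stands a barrier of 23.0 kcal/mol above the complex of the two partners, in electronic energy at ωB97M-V/def2-TZVP//B3LYP-D3(BJ)/def2-SVP in the gas phase.

Where does the transition state lie? The transition state comes at 29% of the stretch of the path in which the bonds change.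

What kind of transition state is this? Judged by how far the bond changes have come at the transition state, 23% on average (under 40% early, over 60% late), the transition state is early; the per cent of the stretch says where it lies on the way, which is another measure.

Now turn to N3-C9 and N8-C4 once more: once 74% of the stretch of the path in which the bonds change lies behind, the electronic energy at B3LYP-D3(BJ)/def2-SVP in the gas phase has come to 14.8 kcal/mol below the complex of the two partners; N3-C9 measures 1.63 Å (bond order 0.91), N8-C4 measures 1.73 Å (0.89).

The point at 74% of that stretch is not the path's end: its energy stands 44.5 kcal/mol above the minimum at the product end of the path. For the whole step there is a reaction energy of -59.3 kcal/mol between the minima at the two ends of the path, in electronic energy at B3LYP-D3(BJ)/def2-SVP in the gas phase.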